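In `Br[c:8]1o[cH:7][cH:6][cH:5]1.CC(=O)OC[CH:2]=[O:1]>>CC(=O)OC[C@@H:2]1[C@:8]2(Br)O[C@@H:7]([CH:6]=[CH:5]2)[O:1]1` the bromine stands on C8 of the furan ring, and the acetoxymethyl group stands on the aldehyde carbon C2. C8-C2 forms between these two carbons, and C7-O1 forms between the ring carbon C7 and the carbonyl oxygen O1. C2-O1 drops to a single bond, C5-C6 rises to a double bond, and the product `CC(=O)OC[C@H:2]1[O:1][C@@H:7]2[CH:6]=[CH:5][C@@:8]1(Br)O2` is a bridged bicycle. The one change sits on C2, where a new bond forms: `O=Cc1ccccc1Cl` carries the 2-chlorophenyl group there, and the furan `Brc1ccco1` stays the same.

The forecaster reasoned that the carbonyl of the 2-chlorophenyl member would be conjugated with the arene. The forecaster argued that this conjugation would have to be surrendered as C2 pyramidalized. The forecaster thought that the ortho chlorine would also twist the ring and impede the approach of the furan to C2. The acetoxymethyl member should have no conjugation to lose, and its ester oxygen should sharpen the electrophilicity at C2. The forecaster concluded that the acetoxymethyl member would have the lower electronic barrier, and it thought that these costs would set the gap between the two.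

Here the level is ωB97M-V/def2-TZVP//B3LYP-D3(BJ)/def2-SVP in the gas phase, energies are told in electronic energy and a barrier is measured from the separated molecules, save where something else is named. The blind forecast that the acetoxymethyl member would have the lower barrier does not hold: the barrier in electronic energy above the separated molecules at ωB97M-V/def2-TZVP//B3LYP-D3(BJ)/def2-SVP in the gas phase for the acetoxymethyl member, 24.9 kcal/mol, is higher than that for the 2-chlorophenyl member, 23.3 kcal/mol. On the size of the gap, the blind forecast of 2.0 kcal/mol for the gap by which the acetoxymethyl member would lie below the other, both barriers taken in electronic energy above the separated molecules at ωB97M-V/def2-TZVP//B3LYP-D3(BJ)/def2-SVP in the gas phase, came out 3.6 kcal/mol too large. In the calculation, the barrier in electronic energy above the separated molecules at ωB97M-V/def2-TZVP//B3LYP-D3(BJ)/def2-SVP in the gas phase of the acetoxymethyl member lies 1.6 kcal/mol above that of the 2-chlorophenyl member.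

The bond to ask about next is C8-C2, formed at the atom that carries the changed group. The bond orders are of Wiberg's kind, in the IAO basis, at B3LYP-D3(BJ)/def2-SVP. The two members are about the same in the mean share of their change in bond order that the two forming bonds have made and the share of its change in bond order that C8-C2 has made, all at the transition state. The other new bond, C7-O1, joins the oxygen on C2 to the ring carbon C7. The share of its change in bond order that C7-O1 has made at the transition state of the acetoxymethyl member, 42%, is smaller than that at the transition state of the 2-chlorophenyl member, 52%. Within the aryl case, C8-C2 and C7-O1 are about equally far along at the transition state of the 2-chlorophenyl member. How evenly do the two forming bonds change? The synchronicity at the transition state of the 2-chlorophenyl member, 0.96, is larger than that at the transition state of the acetoxymethyl member, 0.84. On the place of the saddle point along the path, the transition state is central in both members. As for where the step ends, the reaction energy in electronic energy between the separate, relaxed molecules of the two sides at ωB97M-V/def2-TZVP//B3LYP-D3(BJ)/def2-SVP in the gas phase for the 2-chlorophenyl member, 0.2 kcal/mol, is higher than that for the acetoxymethyl member, -1.4 kcal/mol.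

Does the progress of C7-O1 at the transition state go along with the barrier in this pair?

In this pair the lower barrier in electronic energy above the separated molecules at ωB97M-V/def2-TZVP//B3LYP-D3(BJ)/def2-SVP in the gas phase goes with the larger share of its change in bond order that C7-O1 has made at the transition state.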